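How far along its path does the saddle point of `Fc1ccccc1[C:1]#[N+:5][S-:9].c1coc([C:4]#[CH:6])n1>>Fc1ccccc1-[c:1]1[n:5][s:9][c:4](-c2ncco2)[cH:6]1` lie, and where does that stand among steps of its class?

Two bonds have to be made here: C1-C6 and S9-C4. No bond breaks outright, yet two bonds lose bond order: C1-N5 and C6-C4 are each drawn as triple bonds on the left and as bonds of a ring on the right.

The step drawn here, read from left to right, is a 1,3-dipolar cycloaddition of a nitrile sulfide to an alkyne.

Let us take the left side one molecule at a time. One partner, `Fc1ccccc1[C:1]#[N+:5][S-:9]`, is the nitrile sulfide. Its three reacting atoms form a chain, C1, N5 and S9. C1 is triple-bonded to N5, N5 carries a positive formal charge, and S9, singly bonded to N5, carries a negative formal charge. C1 and S9 stand at the two ends of that chain, and these are the atoms of this partner that take up new bonds. C1 also bears a fluorophenyl group, a benzene ring with its fluorine on the ring carbon next to the one attached to C1. N5 and S9 bear no further group.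

The other partner, `c1coc([C:4]#[CH:6])n1`, is the alkyne, with its triple bond between C4 and C6. C6 is the terminal carbon and bears one hydrogen. C4 is the inner alkyne carbon and bears an oxazole ring, attached through the ring carbon that stands between the ring oxygen and the ring nitrogen.

Now read across to the right side, `Fc1ccccc1-[c:1]1[n:5][s:9][c:4](-c2ncco2)[cH:6]1`. The product is an isothiazole, a five-membered ring of three carbons, one nitrogen and one sulfur. The sulfur and the nitrogen of the nitrile sulfide stay bonded to each other in it. C1 is now joined to C6, and S9 is now joined to C4. C6 keeps its hydrogen and stands between C1 and C4 in the ring. The fluorophenyl group on C1 therefore sits on the ring carbon next to nitrogen, and the oxazole ring on C4 sits on the ring carbon next to sulfur. The formal charges on N5 and S9 are gone in the drawn product.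

A bond's progress is the share made of its change in Wiberg bond order from end to end of the path; the energies, electronic, in the gas phase, at B3LYP-D3(BJ)/def2-SVP, count from the complex of the two partners. 14.7 kcal/mol up to the saddle point, -75.5 kcal/mol from end to end of the path. The saddle point has C1-C6 at 2.42 Å (bond order 0.21) and S9-C4 at 2.65 Å (bond order 0.20). There the two forming bonds have come 17% of their way on the mean; in its class, 205 steps computed alike, the median is 18% and eight of ten lie between 16% and 20%: this step lies at the lower edge of that span, within a point of its end. Halved at the median of their reaction energies, -75.4 kcal/mol, these steps show a median of 17% at the saddle points of the more downhill half and of 19% in the other half: in this class the bonds have come less far at the saddle points of the more downhill steps; this step is of the more downhill half. Taken class by class, 87 classes computed alike: the classes' saddle points lie at a median of 27% in the third with the most downhill median reaction energies (-107.9 kcal/mol to -31.5 kcal/mol), 39% in the middle third, 51% in the third at the uphill end (-9.5 kcal/mol to +39.7 kcal/mol); this step's class, at -75.4 kcal/mol, belongs to the first third; for related steps textbooks know this direction, the more downhill the earlier the saddle point, as the Hammond postulate. On a next step of this step's class allow for 2 points to either side of the class's median: eight of ten or more of its steps lie within that; less far the more downhill that next step is. On the same geometries the more reliable ωB97M-V/def2-TZVP gives this step a reaction energy of -83.6 kcal/mol. At ωB97M-V/def2-TZVP the median reaction energy for this step's class would be about -83 kcal/mol in place of -75.4 kcal/mol.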